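`C[C@@H:2]1[CH:7]=[C:1](c2ncco2)[CH2:8][C:3]1=[O:9]>>C/[CH:2]=[CH:7]/[C:1](c1ncco1)=[CH2:8].[C-:3]#[O+:9]`

`C[C@H:2]1[CH:7]=[C:1](C=O)[CH2:8][C:3]1=[O:9]>>C/[CH:2]=[CH:7]/[C:1](C=O)=[CH2:8].[C-:3]#[O+:9]`

As drawn, from left to right, either reaction is a cheletropic loss of carbon monoxide from a cyclic ketone to a diene.

Only the group on C1 differs: an oxazol-2-yl ring in the oxazol-2-yl member, a formyl group in the formyl member. Each reactant is a five-membered carbon ring with a ketone, one ring alkene and a methyl substituent. Going round the ring: C3 is the carbonyl carbon, double-bonded to O9; C2 carries the methyl group and is bonded to C3 and C7; C7 is double-bonded to C1; C8, a methylene carbon, is bonded to C1 and C3. In both members, C2-C3 breaks and C8-C3 breaks. No new bond joins two atoms that were apart. C3 and O9 leave as carbon monoxide, drawn with a triple bond. C7-C1 drops to a single bond, C2-C7 rises to a double bond, and C1-C8 rises to a double bond. The changed group stands on C1, an atom that neither breaking bond touches. C1 is next to C8, which loses its bond to C3, and two bonds away from C3 itself. The other product is an open-chain diene, with the methyl group on C2 at one end, a methylene end at C8, and the changed group on the inner carbon C1.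

All barriers here come from one level, B3LYP-D3(BJ)/def2-SVP, in the gas phase; for either member a barrier is the height above the reactant at its lowest located minimum; no lower barrier is named where the two lie within 1.0 kcal/mol; the geometries come from B3LYP-D3(BJ)/def2-SVP for both kinds of energy, the harmonic frequencies from the same level; for the free energies every molecule counts as an ideal gas at 1 atm and 298.15 K.

The oxazol-2-yl member comes to a barrier of 51.4 kcal/mol in electronic energy, the formyl member to one of 49.6 kcal/mol; the formyl member's is the lower by 1.8 kcal/mol.

The barriers in free energy are 47.5 kcal/mol for the oxazol-2-yl member and 46.1 kcal/mol for the formyl member, a gap of 1.4 kcal/mol with the formyl member as the lower.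

The change from electronic energy to free energy moves the oxazol-2-yl member's barrier by -3.9 kcal/mol and the formyl member's by -3.5 kcal/mol; the formyl member's barrier less the oxazol-2-yl member's makes a gap of -1.8 kcal/mol before the change and of -1.4 kcal/mol after, a move of 0.4 kcal/mol.

Across 320 counted pairs of 264 reactions in this class, a barrier's move has a median size of 3.0 kcal/mol, a gap's move one of 0.3 kcal/mol, and eight of ten gaps move by no more than 0.8 kcal/mol; 131 of the pairs have a gap that is called in electronic energy: in free energy the order is kept in 111 of these, turned round in none and too close to call in 20; the count takes in this pair too.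

Turning to a further pair of the class, the estimate of the gap in free energy is the gap in electronic energy, to within 0.8 kcal/mol in eight cases of ten; a barrier by itself moves by 3.0 kcal/mol in the median, at least twice as far as a gap (0.3 kcal/mol); what is counted is what the change of the kind of energy does to a pair's gap, not the error of the harmonic treatment.

Here the gap moves by 0.4 kcal/mol, which is within the allowance of 0.8 kcal/mol; the pair's order holds: the formyl member has the lower barrier in electronic energy and in free energy.

How often such an estimate holds was counted on some computed cases of the class; for further cases it may hold less often.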